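Which groups sit on or next to the reacting atoms? Both partners stand in the reaction as drawn: `O=C(c1cccc([C:8]#[N+:4][S-:7])c1)C(F)(F)F.N#C[C:9]#[C:3]C#N>>N#C[c:9]1[c:8](-c2cccc(C(=O)C(F)(F)F)c2)[n:4][s:7][c:3]1C#N`

The step drawn here, read from left to right, is a 1,3-dipolar cycloaddition of a nitrile sulfide to an alkyne.

What does the nitrile sulfide carry? Its reacting unit is the chain C8, N4, S7. C8 is joined to N4 by a triple bond and bears a benzene ring. N4 has a formal positive charge and S7, the end of the chain, a formal negative charge. S7 bears no substituent. On the benzene ring, a trifluoroacetyl group stands meta to the carbon that holds C8. That group is a ketone carbonyl whose carbon links the ring to a trifluoromethyl group.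

What does the alkyne carry? C9 and C3 are joined by a triple bond, and each bears one cyano group. The two ends of the alkyne carry the same group, so the two ways of joining it to the nitrile sulfide give the same drawn product.

Which bonds change? Two bonds form: C8-C9 joins the carbon end of the chain to one alkyne carbon, and S7-C3 joins the sulfur end to the other. C8-N4 and C9-C3 both remain, each drawn as a triple bond among the reactants and as a ring bond in the product.

What is new in the product? It holds a five-membered ring with one sulfur and one nitrogen. Two neighbouring ring carbons bear the cyano groups, and the third bears the benzene ring, with its trifluoroacetyl group as before.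

The geometries come from B3LYP-D3(BJ)/def2-SVP; the barriers, electronic energies in the gas phase, count from the complex of the two partners. The two molecules first bind to a complex that lies 7.8 kcal/mol below them at B3LYP-D3(BJ)/def2-SVP; from the separated molecules the saddle point stands at 1.9 kcal/mol: the barriers here count from the complex, where the climb starts. One caution: in a basis of this size each partner borrows the other's basis functions once the two are close, which lowers the complex and the transition state by a few kcal/mol against the separated molecules (basis-set superposition). Between B3LYP-D3(BJ)/def2-SVP and B3LYP-D3(BJ)/def2-TZVP this step's barrier moves by -0.5 kcal/mol: from 9.7 kcal/mol to 9.2 kcal/mol. Of its class 363 steps are computed alike: for them that move has a median of +0.5 kcal/mol, and eight of ten lie between -0.4 kcal/mol and +1.0 kcal/mol: this step lies under the lower end of that span. The class's median move, +0.5 kcal/mol, is small: what counts on a next step of this class computed alike is the allowance: the barrier at B3LYP-D3(BJ)/def2-SVP with the median added came within 0.9 kcal/mol of the barrier at B3LYP-D3(BJ)/def2-TZVP in eight of ten or more of these steps. This step's own sum, 10.2 kcal/mol, misses its barrier at B3LYP-D3(BJ)/def2-TZVP by 1.0 kcal/mol: more than the allowance; taken as it is, the barrier at B3LYP-D3(BJ)/def2-SVP misses that at B3LYP-D3(BJ)/def2-TZVP by 0.5 kcal/mol; this step is one of the 363 steps counted.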